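Start with what you can read off the drawing, the groups on and beside the reacting atoms: `N#C[C:5]1=[CH:3]C[CH:7]=[CH:2]1.COC[C:6](C)=[S:8]>>COC[C@@:6]1(C)[C@@H:7]2C[C@@H:3]([C:5](C#N)=[CH:2]2)[S:8]1`. As drawn, from left to right, this step is a hetero-Diels-Alder reaction of a diene with a thiocarbonyl compound. What is the diene? It is `N#C[C:5]1=[CH:3]C[CH:7]=[CH:2]1`, a five-membered carbon ring with double bonds at C5-C3 and C7-C2. Its two ends are C3 and C7, and a methylene group links them. A cyano group sits on C5, an inner diene carbon next to C3, while the other inner carbon, C2, carries a hydrogen. And the partner? It is `COC[C:6](C)=[S:8]`, the thiocarbonyl compound, with S8 double-bonded to C6, and C6 bears a methyl group and a methoxymethyl group. Now look at the right side, where you find one molecule, `COC[C@@:6]1(C)[C@@H:7]2C[C@@H:3]([C:5](C#N)=[CH:2]2)[S:8]1`. Which bonds are new? C7-C6 forms, and C3-S8 forms. Which are gone? You lose three double bonds as drawn, and no bond breaks outright. C6-S8 drops to a single bond. C5-C3 drops to a single bond, and so does C7-C2. C2-C5 rises to a double bond, and the cyano group stands on its C5 end. The new ring has six atoms, C3, S8, C6, C7, C2 and C5, with the methylene group bridging C3 and C7. The drawing defines the configuration at C3, C6 and C7, three atoms that are stereocentres on the product side alone. Energies, geometries and harmonic frequencies alike come from B3LYP-D3(BJ)/def2-SVP, gas phase; for both reaction energies the reactant side's energy is taken off the product side's: a difference between the separate, relaxed molecules of the two sides; the class is one in which two molecules become one; each species counts as an ideal gas at 1 atm, 298.15 K; what is called the entropy term is minus the temperature times the change of entropy: plus where entropy is lost, minus where it is gained. In electronic energy the reaction energy is -29.5 kcal/mol, in free energy -10.0 kcal/mol: this step's correction comes to +19.5 kcal/mol. +16.0 kcal/mol is the entropy term by itself: two freely moving molecules have become one, which trades translation and rotation for vibration; zero-point energy and thermal enthalpy make up the other +3.5 kcal/mol of the correction. Over 30,148 computed steps of every class in which two molecules become one (up to 28 non-hydrogen atoms), the median correction is +18.1 kcal/mol, four in five from +16.0 kcal/mol to +19.8 kcal/mol; for a similar step of a class not counted here the rule by the count of molecules says: add 18.1 kcal/mol to its electronic reaction energy; margin 2.1 kcal/mol. That margin comes from the classes counted, most of them cycloadditions, and does not hold for every class: many steps that join two molecules add only about 15 kcal/mol. +17.9 kcal/mol is the median correction of 160 counted steps of this one class; four in five of them lie from +16.9 kcal/mol to +18.9 kcal/mol; the step told here stands over that range. On a further step of the class the estimate of the reaction energy in free energy is its electronic reaction energy plus 17.9 kcal/mol, with a margin of 1.0 kcal/mol, and at least four in five of the counted corrections lie that near the median; such a margin covers the correction alone and says nothing of how accurate either reaction energy is. The rule by the count of molecules, worked on this step, gives -11.4 kcal/mol where the calculation has -10.0 kcal/mol: 1.4 kcal/mol apart, inside that rule's margin of 2.1 kcal/mol. By the class's rule the estimate is -29.5 kcal/mol plus 17.9 kcal/mol, or -11.6 kcal/mol: a gap of 1.6 kcal/mol to the computed -10.0 kcal/mol, outside that rule's margin of 1.0 kcal/mol; on this step the rule by the count of molecules is the closer of the two.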